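Which bonds have to be made and broken in `Cl/[CH:3]=[CH:4]/COC/[CH:5]=[CH:7]/[CH:2]=[CH2:9]>>Cl[C@H:3]1[CH2:9][CH:2]=[CH:7][C@H:5]2COC[C@@H:4]21`, and how high is the barrier of this step?

As drawn, from left to right, this step is an intramolecular Diels-Alder reaction.

Two bonds have to be made, C9-C3 and C5-C4. No link between atoms is cut apart: C3-C4 drops to a single bond, C7-C5 drops to a single bond, C9-C2 drops to a single bond, and C2-C7 rises to a double bond.

The reactant `[CH2:9]=[CH:2]/[CH:7]=[CH:5]/COC/[CH:4]=[CH:3]/Cl` is an open-chain ether with no ring. Its oxygen stands between two methylene groups, one bonded to C4 and the other to C5, so a tether of three atoms links the two reacting parts. On one side of the tether lies the conjugated four-carbon unit of C5, C7, C2 and C9, with double bonds at C7-C5 and C9-C2 joined through the single bond C2-C7. C9 is a methylene end, and C7, C2 and C5 each bear one hydrogen. On the other side lies the double bond C3-C4, where C3 bears chlorine and one hydrogen, and C4 bears one hydrogen and the tether. Chlorine is the one group other than the tether on any reacting atom. The C3-C4 double bond is drawn with chlorine and the tether on opposite sides, and the C7-C5 double bond with the tether and C2 on opposite sides.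

The product `Cl[C@H:3]1[CH2:9][CH:2]=[CH:7][C@H:5]2COC[C@H:4]12` holds two new rings that share the C5-C4 bond: a six-membered all-carbon ring, and a five-membered ring of C4, C5, the two methylene carbons and the oxygen. C3 now bears chlorine and one hydrogen as a ring carbon, C9 is a ring methylene, and the one carbon-carbon double bond of the product lies at C2-C7.

Barriers from the reactant at its lowest located minimum, in electronic energy, in the gas phase, on geometries optimised at B3LYP-D3(BJ)/def2-SVP.

This step's barrier reads 29.8 kcal/mol at M06-2X/def2-TZVP and 29.9 kcal/mol at ωB97M-V/def2-TZVP, a move by +0.1 kcal/mol.

For that change the class's median is +0.2 kcal/mol over 329 steps computed alike; eight of ten lie between -0.2 kcal/mol and +0.7 kcal/mol; this step lies inside that span.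

Between M06-2X/def2-TZVP and ωB97M-V/def2-TZVP the class's median move is small, +0.2 kcal/mol: on a next step of this class computed alike it is the allowance that counts: 0.5 kcal/mol around the barrier at M06-2X/def2-TZVP with the median added, as in eight of ten or more of these steps.

Held against this step: the sum, 30.0 kcal/mol, lies 0.1 kcal/mol from the barrier at ωB97M-V/def2-TZVP, 29.9 kcal/mol: inside the allowance.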